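Two molecules, and two ways to join them. I have `CS(=O)(=O)[N:5]=[N+:6]=[N-:7]` and `CCO[C:4]#[CH:8]`, and both paths start from exactly this pair. In the azide, a chain of three nitrogens runs N5, N6, N7. The methylsulfonyl group stands on N5, so N5 is the substituted nitrogen and N7 is the terminal one. As drawn, N6 carries a formal plus charge and N7 a formal minus charge. In the alkyne, C4 and C8 share the triple bond. The ethoxy group stands on C4, so C4 is the substituted carbon, and C8 carries a hydrogen.

Each end of the nitrogen chain has to find a carbon. Two bonds form on each path, a ring of five atoms closes, and N6 takes no new partner. What differs is the pairing. On the path of substituted carbon at substituted nitrogen, N5-C4 forms and N7-C8 forms, giving `CCO[c:4]1[n:5](S(C)(=O)=O)[n:6][n:7][cH:8]1`. There the ethoxy and methylsulfonyl groups stand on neighbouring ring atoms. On the path of substituted carbon at terminal nitrogen, N5-C8 forms and N7-C4 forms, giving `CCO[c:4]1[n:7][n:6][n:5](S(C)(=O)=O)[cH:8]1`. There C8 lies between the two ring atoms that bear those groups.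

I will follow each new bond by its order. The bond orders are of Wiberg's kind, in the IAO basis, at B3LYP-D3(BJ)/def2-SVP. Two things are open. How far has each new bond come at its transition state? And how high is the barrier on each path? I take the bonds now and the energies next.

I begin with the pairing at the substituted nitrogen. Its reacting atoms form a ring of five atoms at the transition state. In the computed structure, N5-C4 has made 10% of its change in bond order at the transition state of the substituted carbon at substituted nitrogen path. Alongside it, N7-C8 has made 29% of its change in bond order. Which of the two has come further? N7-C8 is further along than N5-C4 at the transition state of the substituted carbon at substituted nitrogen path. I note the mean as well: the two forming bonds have made 20% of their change in bond order on average at the transition state of the substituted carbon at substituted nitrogen path.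

Now I turn to the other pairing, at the terminal nitrogen. In its computed structure, N5-C8 has made 24% of its change in bond order at the transition state of the substituted carbon at terminal nitrogen path. Its partner bond comes next: N7-C4 has made 21% of its change in bond order. Is either bond in front here? N5-C8 and N7-C4 are about equally far along at the transition state of the substituted carbon at terminal nitrogen path. Again I note the mean: the two forming bonds have made 22% of their change in bond order on average at the transition state of the substituted carbon at terminal nitrogen path.

That brings me to the energies. Unless something else is named, barriers are counted from the separated molecules and given in electronic energy, in the gas phase, at ωB97M-V/def2-TZVP//B3LYP-D3(BJ)/def2-SVP. I set the two paths side by side. In the calculation, going from the substituted carbon at substituted nitrogen path to the substituted carbon at terminal nitrogen path raises the barrier in electronic energy above the separated molecules at ωB97M-V/def2-TZVP//B3LYP-D3(BJ)/def2-SVP in the gas phase by 8.2 kcal/mol, from 14.3 kcal/mol to 22.5 kcal/mol. For the fork itself, the substituted carbon at substituted nitrogen path is favoured over the substituted carbon at terminal nitrogen path, of the paths computed.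

What sets the two transition states apart? I start with their place on the path. The transition state is early in both paths. How do the mean shares compare? The mean share of their change in bond order that the two forming bonds have made at the transition state of the substituted carbon at substituted nitrogen path, 20%, and that at the transition state of the substituted carbon at terminal nitrogen path, 22%, are about the same. And how evenly does each pair of new bonds move? The synchronicity at the transition state of the substituted carbon at substituted nitrogen path, 0.51, is smaller than that at the transition state of the substituted carbon at terminal nitrogen path, 0.93.

I still have the two ring products to compare. The reaction energy in electronic energy between the separate, relaxed molecules of the two sides at ωB97M-V/def2-TZVP//B3LYP-D3(BJ)/def2-SVP in the gas phase on the substituted carbon at terminal nitrogen path, -73.3 kcal/mol, is lower than that on the substituted carbon at substituted nitrogen path, -68.1 kcal/mol. One last pair of barriers remains. The barrier in electronic energy above the separated molecules at B3LYP-D3(BJ)/def2-SVP in the gas phase on the substituted carbon at terminal nitrogen path, 15.0 kcal/mol, is higher than that on the substituted carbon at substituted nitrogen path, 5.9 kcal/mol.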